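Let us begin with what the forecaster can see: the structures, the bonds that change and what is being asked. It sees no energy and no distance from the calculation. We put the step on the board for ourselves: `O[c:2]1c(CC2CCC(C)([C@@H](C=2C)CC=C(C)C)C)c(O)c(C([C@@H](C)CC)=O)[c:7](O)[cH:3]1.[CH3:6]>>[C@H]1(CC=C(C)C)C(C)(C)CCC(=C1C)CC1C(O)=C([C:7](O)[C@H:3]([C:2]=1O)[CH3:6])C([C@@H](C)CC)=O`. The change drawn is an attack of a small carbon radical at a ring carbon of a six-membered aromatic ring.

Reading the left side, we find the ring carbon C3 bearing a hydrogen, with a hydroxyl group on each of its neighbours, C2 and C7. The methyl carbon is C6. The right side shows one new bond, C3-C6, and C3 carries both the hydrogen and the methyl group. The unpaired electron is drawn on C7. Between the two sides C7-C3 falls to a single bond and C3-C2 falls to a single bond.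

What does the forecaster make of this? The forecaster reasoned that the main cost would be the disruption of the ring. It reasoned that forming the new carbon-carbon bond should make the step clearly exothermic. The forecaster expected an early transition state with the methyl group far from the ring. It expected the spin to develop on C2, on C7 and on the para carbon, which it mistakenly took to bear the acyl group; that carbon bears a hydroxyl group, and the acyl group is meta to C3. The forecaster reasoned that lone pairs on the neighbouring hydroxyl oxygens should stabilize that spin, and, following from its mistake, that the carbonyl group should delocalize it strongly, which a meta group cannot do. That help was expected to reach the transition state to a lesser extent. The forecaster concluded that these groups should lower the barrier. It expected a long forming bond C3-C6 in the transition structure.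

Now we turn to the calculation. Gas-phase electronic energy is meant, measured from the isolated molecules. Behind both geometries and energies stands a neural network potential, OrbMol v2.

How high is the step? The computation gives a barrier of 7.7 kcal/mol. The blind forecast of 7.0 kcal/mol for the barrier came out 0.7 kcal/mol too low. Taking the two sides of the step, we have a -13.1 kcal/mol reaction energy between the separated, relaxed molecules of the two sides. The path began from a single starting conformer.

What of the bonds themselves? In the reactant we see a C7-C3 distance of 1.38 Å at the reactant end and a C3-C2 distance of 1.39 Å in the path's first minimum. The product shows a C7-C3 length of 1.49 Å at the end of the path, a C3-C2 distance of 1.49 Å at the product end and a C3-C6 distance of 1.55 Å at the end of the path. Between these two pictures stands the saddle point, and it has C7-C3 measuring 1.40 Å at the saddle point, a C3-C2 distance of 1.42 Å in the transition state and a C3-C6 distance of 2.15 Å at the transition state. The guess of 2.30 Å for C3-C6 lay 0.15 Å too long. The potential approximates ωB97M-V with def2-TZVPD. The energy of the separated reactants was raised by four tenths of a kcal/mol, to agree with DFT on related steps.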